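`O=c1o[cH:4][cH:5][cH:6][cH:2]1.FC(F)(F)c1cccc([CH:8]=[CH2:7])c1>>O=C1O[C@@H:4]2[CH:5]=[CH:6][C@H:2]1[C@@H:8](c1cccc(C(F)(F)F)c1)[CH2:7]2`

`O=c1o[cH:4][cH:5][cH:6][cH:2]1.C1CC1[CH:8]=[CH2:7]>>O=C1O[C@@H:4]2[CH:5]=[CH:6][C@H:2]1[C@@H:8](C1CC1)[CH2:7]2`

Taken from left to right as drawn, the one reaction is a Diels-Alder reaction of a 2-pyrone with an alkene and so is the other.

Both reactions start from the same pyrone, and both use an alkene with a methylene end, C7, double-bonded to C8, the carbon that carries the group that differs. The left-hand side of each reaction is these two separate molecules; the right-hand side is a single bridged molecule holding every atom of both. Two new single bonds appear, the same pair for both members: C2-C8 forms and C4-C7 forms. C2 is the pyrone ring carbon next to the carbonyl carbon, and C4 is the pyrone ring carbon next to the ring oxygen. What is lost is double-bond character as drawn: C2-C6 drops to a single bond, C5-C4 drops to a single bond and C8-C7 drops to a single bond, while C6-C5 rises to a double bond. The right-hand side has a six-membered ring of carbon atoms only, with the ester unit of the pyrone bridging across it. In the 3-(trifluoromethyl)phenyl member, the group on C8 is a benzene ring with a trifluoromethyl group on the next-but-one ring carbon from the point of attachment. In the cyclopropyl member, the group on C8 is a three-membered carbon ring joined through one of its carbons. On both sides of each reaction the group sits directly on C8, an atom whose bonds change: on the left it is an alkene carbon, and on the right it is bonded to C2 and C7.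

Structures are not part of the comparison: reactants and products are those optimised at B3LYP-D3(BJ)/def2-SVP for both levels; what is compared throughout is the electronic reaction energy in the gas phase; a reaction energy is, for both members, the difference between the separate, relaxed molecules of the two sides, left-hand side subtracted from right-hand side; a difference of 1.0 kcal/mol or less is too close to call; above that, the lower reaction energy is the more negative or less positive one.

At B3LYP-D3(BJ)/def2-SVP the reaction energy of the 3-(trifluoromethyl)phenyl member is -23.5 kcal/mol and that of the cyclopropyl member -25.6 kcal/mol, so that the cyclopropyl member lies 2.1 kcal/mol lower.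

The reaction energies at B3LYP-D3(BJ)/def2-TZVP are -17.4 kcal/mol (the 3-(trifluoromethyl)phenyl member) and -19.3 kcal/mol (the cyclopropyl member): the cyclopropyl member is lower in reaction energy by 1.9 kcal/mol.

On paper, the cyclopropyl member's reaction forwards and the 3-(trifluoromethyl)phenyl member's backwards add up to an exchange, whose energy is the cyclopropyl member's reaction energy less the 3-(trifluoromethyl)phenyl member's.

The step from B3LYP-D3(BJ)/def2-SVP to B3LYP-D3(BJ)/def2-TZVP changes the reaction energy of the 3-(trifluoromethyl)phenyl member by +6.1 kcal/mol and that of the cyclopropyl member by +6.3 kcal/mol; with its sign, the difference is -2.1 kcal/mol before and -1.9 kcal/mol after the change, 0.2 kcal/mol apart.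

In this class, where 178 pairs of 125 reactions are counted, signs aside, the median is 6.5 kcal/mol for a reaction energy's shift and 0.4 kcal/mol for a difference's change, and 0.8 kcal/mol bounds the change in eight pairs out of ten; of 124 pairs with a lower member at B3LYP-D3(BJ)/def2-SVP, that member is still the lower at B3LYP-D3(BJ)/def2-TZVP in 114, the other one in none, and the call is too close in 10; this pair was itself counted.

For a pair of the class that was not counted, the difference at B3LYP-D3(BJ)/def2-SVP is kept as the estimate at B3LYP-D3(BJ)/def2-TZVP, with 0.8 kcal/mol either way covering eight cases out of ten; in 114 of the 124 ranked pairs the lower member stays the same; for a single reaction energy the median shift is 6.5 kcal/mol, two times the difference's 0.4 kcal/mol or more; the accuracy of either level is not what these counts test.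

For this pair the rule is off by 0.2 kcal/mol, a miss within the 0.8 kcal/mol that covers eight pairs in ten; the ranking is the same both times: the cyclopropyl member lies lower at B3LYP-D3(BJ)/def2-SVP and at B3LYP-D3(BJ)/def2-TZVP.

How often such an estimate holds was counted on some computed cases of the class; for further cases it may hold less often.

B3LYP-D3(BJ)/def2-TZVP puts the reaction energies too high: on the same geometries ωB97M-V/def2-TZVP gives -29.2 kcal/mol for the 3-(trifluoromethyl)phenyl member and -30.7 kcal/mol for the cyclopropyl member.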